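Student: How high is the barrier of this shift, and which of the several numbers I find for it is the barrier?

Start with the drawing, `N#CC[C:6](=[CH2:1])[CH2:4][CH2:3][C:2](CC#N)=[CH2:8]>>N#CC[C:6]([CH2:1][CH2:8][C:2](CC#N)=[CH2:3])=[CH2:4]`. The chain has two terminal methylene ends, C1 and C8, each doubly bonded to an inner alkene carbon, C6 and C2. Each of these inner carbons carries a cyanomethyl group, and the two saturated methylenes C4 and C3 link them. C1-C8 forms and C4-C3 breaks. C6-C4 rises to a double bond, as does C3-C2, while C1-C6 drops to a single bond, as does C2-C8. The reacting atoms form a ring of six atoms at the transition state, a chair. Reactant and product have the same constitution.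

The forecaster reasoned that identical constitutions should leave the two sides level in energy. It thought that the cyanomethyl groups on the central carbons of the two allyl units would affect the barrier only mildly. The forecaster argued that the cyano groups, behind a saturated linker, would not be conjugated with the reacting ends. It expected the count from the best reactant conformer to include the cost of gathering the chain into the chair.

Now the convention: what follows is electronic energy at ωB97M-V/def2-TZVP on geometries from B3LYP-D3(BJ)/def2-SVP in the gas phase wherever nothing else is named, with each barrier counted from the reactant at its lowest located minimum. The saddle point then stands at a barrier of 35.6 kcal/mol in electronic energy above the reactant at its lowest located minimum at ωB97M-V/def2-TZVP//B3LYP-D3(BJ)/def2-SVP in the gas phase. The blind forecast of 32.0 kcal/mol for the barrier in electronic energy above the reactant at its lowest located minimum at ωB97M-V/def2-TZVP//B3LYP-D3(BJ)/def2-SVP in the gas phase came out 3.6 kcal/mol too low. On the balance of the two sides, the blind forecast of 0.0 kcal/mol for the reaction energy in electronic energy between the separate, relaxed molecules of the two sides at ωB97M-V/def2-TZVP//B3LYP-D3(BJ)/def2-SVP in the gas phase came out exactly right, which counts as a hit.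

Next, the kind of energy. Zero-point energy is the vibrational energy that a molecule keeps even in its lowest vibrational state. Including it, the calculation gives a barrier of 34.4 kcal/mol in electronic energy with zero-point energy above the reactant at its lowest located minimum at ωB97M-V/def2-TZVP//B3LYP-D3(BJ)/def2-SVP in the gas phase. The thermal terms lead to a barrier of 34.0 kcal/mol in enthalpy above the reactant at its lowest located minimum at ωB97M-V/def2-TZVP//B3LYP-D3(BJ)/def2-SVP in the gas phase. With the entropy term one arrives at a barrier of 35.1 kcal/mol in free energy (harmonic, 1 atm) above the reactant at its lowest located minimum at ωB97M-V/def2-TZVP//B3LYP-D3(BJ)/def2-SVP in the gas phase. Treating the low modes differently yields a barrier of 34.9 kcal/mol in free energy (low modes after Grimme, 1 atm) above the reactant at its lowest located minimum at ωB97M-V/def2-TZVP//B3LYP-D3(BJ)/def2-SVP in the gas phase, and the other standard state leaves a barrier of 34.9 kcal/mol in free energy (low modes after Grimme, 1 M) above the reactant at its lowest located minimum at ωB97M-V/def2-TZVP//B3LYP-D3(BJ)/def2-SVP in the gas phase.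

Finally, keep the geometries and change the level: on the geometries optimised at B3LYP-D3(BJ)/def2-SVP, the saddle point's and those of the minima on both sides, the barrier in electronic energy above the reactant at its lowest located minimum in the gas phase comes to 30.6 kcal/mol at B3LYP-D3(BJ)/def2-SVP, 33.0 kcal/mol at M06-2X/6-311+G(d,p), 31.2 kcal/mol at PBE0-D3(BJ)/def2-SVP, 30.7 kcal/mol at PBE0-D3(BJ)/def2-TZVP and 35.6 kcal/mol at ωB97M-V/def2-TZVP. Against the geometry's own level, set against B3LYP-D3(BJ)/def2-SVP, M06-2X/6-311+G(d,p)//B3LYP-D3(BJ)/def2-SVP raises the barrier, counted from the reactant at its lowest located minimum, by 2.4 kcal/mol, both in electronic energy in the gas phase. For the next functional, set against B3LYP-D3(BJ)/def2-SVP, PBE0-D3(BJ)/def2-SVP//B3LYP-D3(BJ)/def2-SVP moves the barrier, counted from the reactant at its lowest located minimum, by 0.6 kcal/mol, which counts as about the same, both in electronic energy in the gas phase. With its other basis, set against B3LYP-D3(BJ)/def2-SVP, PBE0-D3(BJ)/def2-TZVP//B3LYP-D3(BJ)/def2-SVP moves the barrier, counted from the reactant at its lowest located minimum, by 0.1 kcal/mol, which counts as about the same, both in electronic energy in the gas phase.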